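`CC(C)[C:1]#[N+:8][CH2-:6].Fc1cc(F)cc([C:4]#[N:2])c1`

Look with me at the two molecules as drawn. C1 carries an isopropyl group and is triple-bonded to N8, which bears a formal positive charge; next to N8 stands C6, a methylene end with a formal negative charge. In the other molecule, C4 carries a phenyl ring with two fluorine atoms and is triple-bonded to N2. Here is the reaction: `CC(C)[C:1]#[N+:8][CH2-:6].Fc1cc(F)cc([C:4]#[N:2])c1>>CC(C)[C:1]1=[N:8][CH2:6][N:2]=[C:4]1c1cc(F)cc(F)c1`.

As drawn, from left to right, this step is a 1,3-dipolar cycloaddition of a nitrile ylide to a cyano group.

What must change? C1-C4 and C6-N2 are the new bonds. C4-N2 and C1-N8, triple bonds on the left, are drawn double on the right. The product as drawn has a five-membered ring of C1, N8, C6, N2 and C4.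

The saddle point and the minima on both sides were optimised at B3LYP-D3(BJ)/def2-SVP in gas phase, and every other level is a single point on those geometries. So what do you want to ask? How high is the barrier at each level? What does each level give for the reaction energy?

Unless something else is named, barriers are counted from the separated molecules and given in electronic energy, in the gas phase, at B3LYP-D3(BJ)/def2-SVP. At the geometry's own level, the calculation has a 2.4 kcal/mol barrier above the separated molecules, in electronic energy at B3LYP-D3(BJ)/def2-SVP in the gas phase. Now take the other levels one at a time. The first single point shows an 8.8 kcal/mol barrier above the separated molecules, in electronic energy at B3LYP/6-31G(d)//B3LYP-D3(BJ)/def2-SVP in the gas phase. Next comes a 10.4 kcal/mol barrier above the separated molecules, in electronic energy at B3LYP/def2-SVP//B3LYP-D3(BJ)/def2-SVP in the gas phase. Turn to the next name and you meet a 2.5 kcal/mol barrier above the separated molecules, in electronic energy at PBE0-D3(BJ)/def2-TZVP//B3LYP-D3(BJ)/def2-SVP in the gas phase. Another single point yields a 4.9 kcal/mol barrier above the separated molecules, in electronic energy at ωB97M-V/def2-TZVP//B3LYP-D3(BJ)/def2-SVP in the gas phase. The series closes with a 4.0 kcal/mol barrier above the separated molecules, in electronic energy at ωB97X-D/def2-SVP//B3LYP-D3(BJ)/def2-SVP in the gas phase.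

And the two ends of the step? The geometry's own level gives a reaction energy that comes to -63.8 kcal/mol between the separate, relaxed molecules of the two sides, in electronic energy at B3LYP-D3(BJ)/def2-SVP in the gas phase. In the same order as before, you then have a reaction energy that comes to -57.9 kcal/mol between the separate, relaxed molecules of the two sides, in electronic energy at B3LYP/6-31G(d)//B3LYP-D3(BJ)/def2-SVP in the gas phase, and a reaction energy that comes to -55.7 kcal/mol between the separate, relaxed molecules of the two sides, in electronic energy at B3LYP/def2-SVP//B3LYP-D3(BJ)/def2-SVP in the gas phase. The series continues with a reaction energy that comes to -69.8 kcal/mol between the separate, relaxed molecules of the two sides, in electronic energy at PBE0-D3(BJ)/def2-TZVP//B3LYP-D3(BJ)/def2-SVP in the gas phase, and a reaction energy that comes to -67.0 kcal/mol between the separate, relaxed molecules of the two sides, in electronic energy at ωB97M-V/def2-TZVP//B3LYP-D3(BJ)/def2-SVP in the gas phase. It closes with a reaction energy that comes to -71.9 kcal/mol between the separate, relaxed molecules of the two sides, in electronic energy at ωB97X-D/def2-SVP//B3LYP-D3(BJ)/def2-SVP in the gas phase.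

Now go back to the barrier. How far does each level stand from the geometry's own? Begin with the first single point: in electronic energy in the gas phase, the change from B3LYP-D3(BJ)/def2-SVP to B3LYP/6-31G(d)//B3LYP-D3(BJ)/def2-SVP raises the barrier, counted from the separated molecules, by 6.4 kcal/mol. What does the dispersion term do? At B3LYP-D3(BJ)/def2-SVP, in electronic energy, the D3(BJ) dispersion term lowers the barrier, counted from the separated molecules, by 8.0 kcal/mol. And the next level? In electronic energy in the gas phase, the change from B3LYP-D3(BJ)/def2-SVP to PBE0-D3(BJ)/def2-TZVP//B3LYP-D3(BJ)/def2-SVP moves the barrier, counted from the separated molecules, by 0.1 kcal/mol: the two values count as about the same. Take the one after it: in electronic energy in the gas phase, the change from B3LYP-D3(BJ)/def2-SVP to ωB97M-V/def2-TZVP//B3LYP-D3(BJ)/def2-SVP raises the barrier, counted from the separated molecules, by 2.5 kcal/mol. For the final level of the series, in electronic energy in the gas phase, the change from B3LYP-D3(BJ)/def2-SVP to ωB97X-D/def2-SVP//B3LYP-D3(BJ)/def2-SVP raises the barrier, counted from the separated molecules, by 1.6 kcal/mol.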